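The ring of atoms in which the bonds change has four members at the saddle point of the reaction `O[CH2:8]O.OC[CH:1]=[O:6]>>OC[CH:1]([OH:6])[CH:8](O)O`: C8, C1, O6 and H8, in that sequence. What changes in this step is this: a carbon-carbon bond forms, a hydrogen-oxygen bond forms, a carbon-hydrogen bond breaks and a carbon-oxygen double bond becomes a single bond; the class of this step holds steps that start from two molecules, taken from a public data set and computed anew, that share one pattern of such changes with it. Of a structure only the changing bonds, and which of them have an atom in common, decide on membership; 10 non-hydrogen atoms is the largest member's size. One molecule, `O[CH2:8]O`, is methanediol: its single carbon, C8, bears two hydroxyl groups and two hydrogens, which are alike as drawn, and H8 is one of these. The partner, `[O:6]=[CH:1]CO`, is glycolaldehyde, a two-carbon chain with an aldehyde group at one end and a hydroxyl group on the carbon at the other. Its aldehyde carbon, C1, bears one hydrogen and the hydroxymethyl group and is doubly bonded to O6. As drawn, O6 carries no hydrogen and has C1 as its sole neighbour. Neither molecule carries a formal charge. The new carbon-carbon bond C8-C1 forms between the carbon of the diol and the aldehyde carbon. C8-H8 breaks, H8-O6 forms, and C1-O6 drops to a single bond. The product, `OC[CH:1]([OH:6])[CH:8](O)O`, is a three-carbon chain in which C8 bears two hydroxyl groups, one hydrogen and C1, while C1 bears one hydrogen, the hydroxymethyl group, C8 and a hydroxyl group made up of O6 and the former H8. B3LYP-D3(BJ)/def2-SVP for energies, geometries and harmonic frequencies alike, ideal gases at 298.15 K and 1 atm each; in this class two molecules meet at the saddle point, and barriers count from the separated molecules. To reach a free energy of activation the electronic barrier is corrected for zero-point energy, for thermal enthalpy and, through minus the temperature times its change, for entropy. In electronic energy the barrier is 69.9 kcal/mol, in free energy 80.6 kcal/mol: this step's correction comes to +10.7 kcal/mol. At the saddle point the two partners travel and tumble as one body; the free motion that is lost shows in the entropy term, +12.6 kcal/mol by itself. Four in five of 86 counted steps of the class show a correction from +7.4 kcal/mol to +10.7 kcal/mol, median +9.3 kcal/mol; this step's correction lies at the upper end of that range. For a further step of the class: its electronic barrier plus 9.3 kcal/mol, margin 1.9 kcal/mol: enough in at least four of five counted steps. 69.9 kcal/mol plus 9.3 kcal/mol makes 79.2 kcal/mol; computed: 80.6 kcal/mol; the gap, 1.4 kcal/mol, lies inside the margin.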